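How far along its path does the saddle point of this step lie, and how does that stand among steps of its kind?

Let us begin at the reactant end of the path, before any bond has started to change, with the reaction as drawn: `O=[C:7]=[CH:1]Cl.COC(C[CH:4]=[O:9])OC>>COC(C[C@@H:4]1[C@H:1](Cl)[C:7](=O)[O:9]1)OC`. The step drawn here, read from left to right, is a [2+2] cycloaddition of a ketene with a carbonyl compound to a beta-lactone.

Take the two molecules one at a time. The left-hand molecule is chloroketene. Its backbone runs from an unlabelled oxygen through C7 to C1. C7 is the central carbon, with a double bond to that oxygen on one side and a double bond to C1 on the other, and it carries nothing else. C1 is the end carbon, and it bears one chlorine and one hydrogen. The chlorine therefore stands directly on a reacting atom.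

The second molecule is an aldehyde with a dimethyl acetal at the other end of its chain. C4 carries a double bond to O9, a hydrogen and a methylene group. That methylene group is joined to the acetal carbon, which bears two methoxy groups and a hydrogen. Neither the methylene carbon nor the acetal carbon has a bond that changes in this step.

Now the bonds. Two bonds form. C1-C4 forms, joining the end carbon of the ketene to the carbonyl carbon of the aldehyde. C7-O9 forms, joining the central carbon of the ketene to the aldehyde oxygen. Two further bonds change in order: C1-C7 drops to a single bond, and C4-O9 drops to a single bond. None of the four breaks.

The product contains a four-membered lactone ring. Going round it, C4 is bonded to C1, C1 to C7, C7 to O9, and O9 back to C4. C7 keeps its double bond to the unlabelled oxygen, so the ring carries a carbonyl group there. C1 now holds the chlorine and its hydrogen, C4 holds its hydrogen and the side chain, and both carbons are drawn as stereocentres. The side chain, with its methylene group, acetal carbon and two methoxy groups, comes through as drawn in the aldehyde.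

How far a bond has come means the share that it has made of its change in Wiberg bond order between the path's two ends; energies are electronic, at B3LYP-D3(BJ)/def2-SVP, in the gas phase, counted from the complex of the two partners. This step's barrier is 20.9 kcal/mol and its reaction energy -30.4 kcal/mol. The saddle point in numbers: C1-C4 2.45 Å (bond order 0.24) and C7-O9 1.70 Å (bond order 0.51). 36%: so far, on the mean, the two forming bonds have come at the saddle point; over 342 steps of the class, computed alike, the median is 34%, and the middle eight tenths run from 29% to 41%: this step lies inside that span. Up to a reaction energy of -30.7 kcal/mol, their median, these steps make up the more downhill half, with saddle points at a median of 32%; the other half at 36%: in this class the two halves do not part clearly; this step is of the less downhill half. From class to class: of the 87 classes computed alike, the third whose median reaction energies are the most downhill (-107.9 kcal/mol to -31.5 kcal/mol) has its classes' saddle points at a median of 27%, the middle third 39%, the third at the uphill end (-9.5 kcal/mol to +39.7 kcal/mol) 51%; this step's class, at -30.7 kcal/mol, is of the middle third; for related steps textbooks know this direction, the more downhill the earlier the saddle point, as the Hammond postulate.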